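`O=[C:5]1[CH2:4][CH:3]=[CH:1][C@H:8](C(F)(F)F)[O:7]1`

Question: what does a change of the group on C8 do to the loss of carbon dioxide from the ring?

The two reactants are `O=[C:5]1[CH2:4][CH:3]=[CH:1][C@H:8](C(F)(F)F)[O:7]1`, the trifluoromethyl member, and `N#Cc1ccc([C@@H:8]2[CH:1]=[CH:3][CH2:4][C:5](=O)[O:7]2)cc1`, the 4-cyanophenyl member. Each is a ring of six atoms that holds an ester group and one carbon-carbon double bond. The ring oxygen O7 joins the carbonyl carbon C5 to C8, and C8 bears the varied group. C4 is the methylene carbon beside C5, and C1 and C3 are the two carbons of the double bond. In the reaction C4-C5 and C8-O7 break. Each of C1-C8, C4-C3 and O7-C5 rises to a double bond, and C3-C1 drops to a single bond. The varied group sits directly on an atom that loses a bond.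

The forecaster reasoned that C8 would take on carbocation-like character as its bond to oxygen stretched. It reasoned that an aryl ring should delocalize that positive charge and conjugate with the forming double bond. The forecaster judged that the para cyano group would dampen this donation and leave it in place. The forecaster expected the trifluoromethyl group to destabilize positive character on C8 and to offer no pi system. The forecaster expected the 4-cyanophenyl member to have the lower barrier, and it guessed a figure for the gap.

Throughout, barriers are counted from the reactant at its lowest located minimum; unless something else is named they are given in electronic energy, in the gas phase, at ωB97M-V/def2-TZVP//B3LYP-D3(BJ)/def2-SVP. On the ranking of the two members: the blind forecast that the 4-cyanophenyl member would have the lower barrier holds: the barrier in electronic energy above the reactant at its lowest located minimum at ωB97M-V/def2-TZVP//B3LYP-D3(BJ)/def2-SVP in the gas phase for the 4-cyanophenyl member, 39.5 kcal/mol, is lower than that for the trifluoromethyl member, 49.7 kcal/mol. The blind forecast of 5.0 kcal/mol for the gap by which the 4-cyanophenyl member would lie below the other, both barriers taken in electronic energy above the reactant at its lowest located minimum at ωB97M-V/def2-TZVP//B3LYP-D3(BJ)/def2-SVP in the gas phase, came out 5.2 kcal/mol too small. In the calculation, the barrier in electronic energy above the reactant at its lowest located minimum at ωB97M-V/def2-TZVP//B3LYP-D3(BJ)/def2-SVP in the gas phase of the trifluoromethyl member lies 10.2 kcal/mol above that of the 4-cyanophenyl member.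

For the two transition states, the bond orders are of Wiberg's kind, in the IAO basis and the charges are IAO charges, at B3LYP-D3(BJ)/def2-SVP. The varied group sits on C8. The bond to ask about now is C8-O7. In the optimised structures, C8-O7 at the transition state of the trifluoromethyl member, 2.12 Å, is shorter than that bond at the transition state of the 4-cyanophenyl member, 2.20 Å. The other bond that breaks is C4-C5, and neither C4 nor C5 carries the varied group. There, C4-C5 at the transition state of the 4-cyanophenyl member, 1.73 Å, is shorter than that bond at the transition state of the trifluoromethyl member, 1.79 Å. How evenly do the two bonds change within each member? At the transition state of the trifluoromethyl member, C4-C5 is less advanced than C8-O7, and C8-O7 is further along than C4-C5 at the transition state of the 4-cyanophenyl member. As for the position on the path, the transition state is central in both members.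

The step ends in carbon dioxide and a diene, `C=C/C=C/C(F)(F)F` for the trifluoromethyl member and `C=C/C=C/c1ccc(C#N)cc1` for the 4-cyanophenyl member. Between the two ends of the step, the reaction energy in electronic energy between the separate, relaxed molecules of the two sides at ωB97M-V/def2-TZVP//B3LYP-D3(BJ)/def2-SVP in the gas phase for the 4-cyanophenyl member, -2.3 kcal/mol, is lower than that for the trifluoromethyl member, 0.6 kcal/mol.

Now the charges on the reacting atoms. For C4 and C5, the two members are about the same in the charge on C4 and the charge on C5, all at the transition state. The atom that bears the varied group is C8, and there the charge on C8 at the transition state of the 4-cyanophenyl member, 0.04 e, is more positive than that at the transition state of the trifluoromethyl member, -0.01 e. Its partner in the breaking bond is O7, and there the charge on O7 at the transition state of the trifluoromethyl member, -0.41 e, is more positive than that at the transition state of the 4-cyanophenyl member, -0.46 e.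

Does the charge on O7 at the transition state go along with the barrier here?

In this pair the lower barrier in electronic energy above the reactant at its lowest located minimum at ωB97M-V/def2-TZVP//B3LYP-D3(BJ)/def2-SVP in the gas phase goes with the more negative charge on O7 at the transition state.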